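Question: for the rearrangement `C=[C:7]1N[C:8](O)([NH:3][C-:4]=[NH2+:1])[O:9]1>>[H]/[N:3]=[C:4](/[C:7](=C)N[C:8](O)=[O:9])[NH2:1]`, what would one forecast from the structures alone for the barrier, for the lengths of the changing bonds and for the position of the transition state, and what does the calculation give?

On seeing the structures, the forecaster thought of a ring opening that a carbanion should set off. The forecaster reasoned that C4 would act as a nucleophile toward C7, and that the charge separation should collapse as the new carbon-carbon bond is made. It reasoned that the four-membered ring should give up its carbon-oxygen bond at small cost. The forecaster argued that C8 would readily become a carbonyl carbon, so that the departure of N3 should ask for little. The forecaster judged the product to be the more stable side by a wide margin, so the transition state was expected to look like the reactant. The new bond was expected to be still long there, and the ring bond to oxygen was expected to be only somewhat stretched. The forecaster concluded that the barrier should be low.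

Now the structures as drawn. The reactant `C=[C:7]1N[C:8](O)([NH:3][C-:4]=[NH2+:1])[O:9]1` holds a ring of four atoms in which C7 and C8 are each bonded to O9 and to the ring nitrogen. C7 also carries the exocyclic methylene group. C8 carries a hydroxyl group and N3. N3 is bonded to C4, which has the formal negative charge, and C4 is bonded to N1, which has the formal positive charge. In the product `[H]/[N:3]=[C:4](/[C:7](=C)N[C:8](O)=[O:9])[NH2:1]` both formal charges and the ring are gone. Between these two pictures C4-C7 forms, C7-O9 breaks and C8-N3 breaks. In the drawing C4-N1 drops to a single bond, C4-N3 rises to a double bond and C8-O9 rises to a double bond. The reacting atoms C4, C7, O9, C8 and N3 form a ring of five atoms at the transition state.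

The geometry comes next. The calculation places C4-C7 at 2.16 Å and C7-O9 at 1.78 Å and C8-N3 at 1.52 Å at the transition state. For how far each bond has changed a definition is needed: by bond order is meant the Wiberg bond order in the IAO basis, by charge the IAO charge, at B3LYP-D3(BJ)/def2-SVP on the data set's geometries. The calculation gives a bond order of 0.40 for C4-C7 at the transition state and a bond order of 0.53 for C7-O9. For the bond from C8 to the leaving nitrogen, the bond order of C8-N3 at the transition state, 0.83, is larger than that of C7-O9, 0.53. As shares of the whole change, C4-C7 has made 40% of its change in bond order at the transition state, and C7-O9 has made 47% of its change in bond order. For the third bond, C8-N3 has made 17% of its change in bond order. Over all three, on average the three forming and breaking bonds stand at 35% of their change in bond order. The two carbon-nitrogen bonds at C4 are found with a bond order of 1.44 for C4-N1 and a bond order of 1.46 for C4-N3. The charges found are C4 with a charge of 0.07 e and C7 with a charge of 0.30 e.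

The energies need their convention: the level is B3LYP-D3/TZVP in the gas phase and the energies are given in electronic energy, unless something else is named; a barrier is counted from the reactant as the data set optimised it on its own. The energies are the RGD1 data set's own, at B3LYP-D3/TZVP; the set assigned the saddle point to this reaction with a trained classifier and reports no path followed from it at a DFT level; bond orders and charges are ours, at B3LYP-D3(BJ)/def2-SVP on the data set's geometries. For the climb the calculation gives a 45.0 kcal/mol barrier in electronic energy at B3LYP-D3/TZVP in the gas phase (above the reactant as the data set optimised it on its own). Between the two sides it gives a reaction energy of -70.2 kcal/mol in electronic energy at B3LYP-D3/TZVP in the gas phase (between the molecules of the two sides, each as the data set optimised it on its own). For the way back it gives a 115.2 kcal/mol reverse barrier in electronic energy at B3LYP-D3/TZVP in the gas phase (above the product as the data set optimised it on its own).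

The verdicts follow, item by item. On the new carbon-carbon bond: the blind forecast of 2.25 Å for C4-C7 at the transition state came out 0.09 Å too long, which counts as a hit. On the ring bond to oxygen: the forecast of 1.75 Å for C7-O9 came out 0.03 Å too short, which counts as a hit. On the position of the saddle point: the blind forecast that the transition state would be early holds: the transition state is early. On the height of the climb: the blind forecast of 15.0 kcal/mol for the barrier in electronic energy at B3LYP-D3/TZVP in the gas phase (above the reactant as the data set optimised it on its own) came out 30.0 kcal/mol too low.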